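In `C=[N:9][C:5](=O)[O:2][CH3:1]>>C=[N:9][CH3:1].O=[C:5]=[O:2]`, C1-N9 has to form and C1-O2 and C5-N9 have to break, but what does that ask of each atom?

A carbon-nitrogen bond forms, a carbon-nitrogen bond breaks, a carbon-oxygen bond breaks and a carbon-oxygen single bond becomes a double bond: this step and the other members of its class, steps that start from one molecule, taken from two public data sets and computed anew, share this pattern of bonds. For the class it counts which bonds change and which of them share an atom, nothing else in the molecule; no member has more than 10 non-hydrogen atoms.

Start with the reactant, `C=[N:9][C:5](=O)[O:2][CH3:1]`, a single open-chain molecule with six non-hydrogen atoms and no formal charge. A methylene end is doubly bonded to N9, and N9 bears no hydrogen; its other bond is a single bond to C5. C5 is a carbonyl carbon: beside N9 it bears one doubly bonded oxygen and the singly bonded O2. O2 in turn carries C1, a methyl carbon with three hydrogens. C1 has O2 as its one non-hydrogen neighbour, and it is the atom that changes partner: its bond to O2 is lost and it takes up N9 in the same step. C5-N9 breaks as well, and C5-O2 rises to a double bond. At the saddle point C1, O2, C5 and N9 form a ring of four atoms. One molecule gives two: an imine, `C=[N:9][CH3:1]`, in which N9 now bears the methyl group beside its methylene end, and carbon dioxide, `O=[C:5]=[O:2]`, in which C5 bears two doubly bonded oxygens.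

The two barriers are taken from the minimum at the reactant end of the path; one level serves throughout, B3LYP-D3(BJ)/def2-SVP in the gas phase, for geometries and harmonic frequencies too; in this class one molecule passes through the saddle point. At absolute zero the vibrations still hold energy, the zero-point energy; its change up to the saddle point corrects the electronic barrier. This step has an electronic barrier of 58.7 kcal/mol; with zero-point energy it stands at 56.4 kcal/mol: a correction of -2.3 kcal/mol. -1.9 kcal/mol is the median correction over 123 of the class's steps, and -2.9 kcal/mol to -1.2 kcal/mol holds four in five of them; the step told here lies inside that range. With only the electronic barrier of a further step in hand: take off 1.9 kcal/mol, keep 1.0 kcal/mol as margin; at least four of five counted steps lay inside. Applied here the rule yields 56.8 kcal/mol, the calculation 56.4 kcal/mol; that leaves 0.4 kcal/mol, which is inside the margin.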